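Let us start with what is on the board. Our reactant is `CNC(=O)[CH2:4]/[CH:6]=[CH:2]\[CH:9]=[CH2:3]`, and we read it from the amide end. C4 carries the amide carbonyl, two hydrogens, one of them named H4, and a bond to C6. C6 is doubly bonded to C2, C2 is singly bonded to C9, and C9 is doubly bonded to the methylene end, C3. The C6-C2 double bond is drawn Z, with C4 and C9 on the same side of it. So C4 stands between the amide group and a conjugated diene, and the hydrogen we care about sits on that carbon.

Which bonds have to change? H4 moves from C4 to C3: the H4-C4 bond breaks and the H4-C3 bond forms. Along the chain, C4-C6 rises to a double bond and C2-C9 rises to a double bond. C6-C2 drops to a single bond and C9-C3 drops to a single bond. The methylene end becomes a methyl group, and the new C4-C6 double bond stands next to the amide carbonyl.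

Now the fork. Both paths make and break the same bonds, and we tell them apart by name. The ZZ-alkenes path ends in `[CH3:3]/[CH:9]=[CH:2]\[CH:6]=[CH:4]/C(=O)NC`, and the EZ-alkenes path ends in `[CH3:3]/[CH:9]=[CH:2]\[CH:6]=[CH:4]\C(=O)NC`. C2-C9 is drawn Z in both products. C4-C6 is drawn Z in the ZZ-alkenes product and E in the EZ-alkenes product.

What would one expect from these drawings alone? The forecaster pictured the chain C6, C2, C9, C3 folded into a U for H4 to reach C3. It reasoned that the amide on C4 would sit outward on the EZ-alkenes path and inward on the ZZ-alkenes path. The forecaster reasoned that an inward amide would press against the folded diene and twist out of conjugation. It reasoned that an outward amide would stay coplanar with the forming conjugated system. It thought that this carbonyl would stabilise the negative character developing at C4. The forecaster expected that the EZ-alkenes path would have the lower barrier.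

What follows is electronic energy at ωB97M-V/def2-TZVP on geometries from B3LYP-D3(BJ)/def2-SVP in the gas phase wherever nothing else is named, with each barrier counted from the reactant at its lowest located minimum. The blind forecast that the EZ-alkenes path would have the lower barrier does not hold: the barrier in electronic energy above the reactant at its lowest located minimum at ωB97M-V/def2-TZVP//B3LYP-D3(BJ)/def2-SVP in the gas phase on the EZ-alkenes path, 37.8 kcal/mol, and that on the ZZ-alkenes path, 38.2 kcal/mol, are about the same.

Side by side, the barrier in electronic energy above the reactant at its lowest located minimum at ωB97M-V/def2-TZVP//B3LYP-D3(BJ)/def2-SVP in the gas phase of the ZZ-alkenes path and that of the EZ-alkenes path lie 0.4 kcal/mol apart, which counts as about the same. The EZ-alkenes path and the ZZ-alkenes path lie too close to name a winner.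

Let us go inside the transition states, and first agree on terms: by bond order is meant the Wiberg bond order in the IAO basis, by charge the IAO charge, at B3LYP-D3(BJ)/def2-SVP. We take the EZ-alkenes transition state and look at H4 with its two carbons, C4 and C3. In the optimised structure, H4-C3 at the EZ-alkenes transition state, 1.44 Å, and H4-C4, 1.43 Å, are about the same. H4-C4 and H4-C3 are about equally far along at the EZ-alkenes transition state. Turning to the other path, H4-C4 and H4-C3 are about equally far along at the ZZ-alkenes transition state. Placing each saddle point along its own path, the transition state is central in both paths. Now we lay the two saddle points over each other: the two paths are about the same in the H4-C3 distance, the H4-C4 distance, the charge on H4, the charge on C4 and the charge on C3, all at the transition state.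

What differs on the board is the product side, with its Z or E double bond at C4-C6. For those two products, the reaction energy in electronic energy between the separate, relaxed molecules of the two sides at ωB97M-V/def2-TZVP//B3LYP-D3(BJ)/def2-SVP in the gas phase on the ZZ-alkenes path, -0.9 kcal/mol, is higher than that on the EZ-alkenes path, -3.2 kcal/mol. To close, the barrier in electronic energy above the reactant at its lowest located minimum at B3LYP-D3(BJ)/def2-SVP in the gas phase on the EZ-alkenes path, 33.8 kcal/mol, and that on the ZZ-alkenes path, 34.0 kcal/mol, are about the same.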